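The reactant `[H]/[N:8]=[C:5]1/CN2[C@@H](C)[C@H:2]12` is a bicycle in which a three-membered ring holding one nitrogen shares a bond with a four-membered ring. C2 belongs to both rings: it is bonded to the ring nitrogen, to the carbon that bears the methyl group, and to C5. C5 sits in the four-membered ring alone, between C2 and a methylene group that is itself bonded to the ring nitrogen. Outside the ring, C5 carries a double bond to N8, and N8 bears H8. With labels the step reads `C[C@@H]1N2C/[C:5](=[N:8]/[H])[C@@H:2]12>>C[C@@H]1N(C[C:5]#[N:8])[CH2:2]1`. Three bonds are redrawn between the two sides. C2-C5 breaks, so the four-membered ring opens and the three-membered ring remains. N8-H8 breaks. C2-H8 forms, which makes C2 a methylene group of the surviving ring. In the product `C[C@H]1[CH2:2]N1C[C:5]#[N:8]` the atoms C5 and N8 make up a cyano group, held on the ring nitrogen through the methylene group. The reacting atoms C2, C5, N8 and H8 form a ring of four atoms at the transition state.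

What would one expect from the drawn structures alone? The forecaster reasoned that a hydrogen shift within four centres is awkward in itself, because the hydrogen would have to stay close to a carbon-nitrogen bond that is gaining order. It reasoned that the opening of the fused bicycle and the gain of a cyano group should give a large driving force, and that this should pull the barrier down without removing the intrinsic cost. The forecaster thought that a product so much lower in energy should place the transition state on the reactant's side. H8 was therefore expected to have begun to leave N8 without being tightly bound to C2, so the forecaster judged the breaking bond to hydrogen to be the more advanced of the two.

The first question is how the ring of four atoms looks at the saddle point. For reference, the calculation gives C2-C5 measuring 1.49 Å in the reactant as the data set optimised it and N8-H8 measuring 1.02 Å. At the saddle point it gives C2-C5 at 1.97 Å and N8-H8 at 1.32 Å and C2-H8 at 1.68 Å at the transition state. On the bond from nitrogen to hydrogen: the forecast of 1.30 Å for N8-H8 came out 0.02 Å too short, which counts as a hit. On the bond from carbon to hydrogen: the forecast of 1.45 Å for C2-H8 came out 0.23 Å too short.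

Lengths alone do not say what share of its change each bond has made, and bond orders are the tool for that question; the charges are IAO charges and the bond orders are of Wiberg's kind, in the IAO basis, at B3LYP-D3(BJ)/def2-SVP on the data set's geometries. On the two breaking bonds the calculation finds that C2-C5 has made 67% of its change in bond order at the transition state, and N8-H8 has made 69% of its change in bond order. On the forming bond it finds that C2-H8 has made 16% of its change in bond order. On the two bonds to hydrogen: the blind forecast that N8-H8 would be further along than C2-H8 at the transition state holds: N8-H8 is further along than C2-H8 at the transition state. On the two bonds at C2: at the transition state, C2-C5 is further along than C2-H8. Over all three, the three forming and breaking bonds have made 51% of their change in bond order on average at the transition state, and the saddle point is central.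

C2 has given up much of one bond and has taken up the new one to a small share, which raises the question of where the electrons sit. The calculation puts -0.10 e on C2 in the reactant as the data set optimised it and -0.29 e on C2 at the transition state. For the hydrogen it puts 0.24 e on H8 in the reactant as the data set optimised it and 0.37 e on H8 at the transition state.

How high, then, is the saddle point? A convention comes first: unless something else is named, an energy here is an electronic energy at ωB97X-D3/def2-TZVP in the gas phase, and a barrier is counted from the reactant as the data set optimised it. The data set of Grambow, Pattanaik and Green reports no path followed down from this saddle point; it checked that the motion of the imaginary mode fits the bonds that change; the energies at ωB97X-D3/def2-TZVP are the set's, and the bond orders, the charges and any energy named at B3LYP-D3(BJ)/def2-SVP are ours, on the set's geometries. The data set lists this step in the opposite direction: the side told here as the reactant is the one that it lists as the product, and the barrier told here is counted from the data set's own energies of the saddle point and of that side. The calculation gives an 88.0 kcal/mol barrier in electronic energy at ωB97X-D3/def2-TZVP in the gas phase (above the reactant as the data set optimised it). On this height: the blind forecast of 33.0 kcal/mol for the barrier in electronic energy at ωB97X-D3/def2-TZVP in the gas phase (above the reactant as the data set optimised it) came out 55.0 kcal/mol too low. Comparing the two sides, the calculation gives a reaction energy in electronic energy at ωB97X-D3/def2-TZVP in the gas phase (between the two sides as the data set optimised them) that comes to -15.4 kcal/mol. For the back reaction it gives a 103.3 kcal/mol reverse barrier in electronic energy at ωB97X-D3/def2-TZVP in the gas phase (above the product as the data set optimised it).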